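`C[N+:1](C)([O-:8])[CH2:3]/[CH:4]=[CH:5]/C1CC1`

We have two bonds to deal with on this board: C5-O8 has to be made and C3-N1 has to be broken, in the reaction `C[N+:1](C)([O-:8])[CH2:3]/[CH:4]=[CH:5]/C1CC1>>C[N:1](C)[O:8][C@@H:5](C1CC1)[CH:4]=[CH2:3]`. Let us read the left side. N1 carries two methyl groups and O8, and the drawing puts a formal positive charge on N1 and a formal negative charge on O8. N1 is also bonded to the methylene carbon C3, C3 is bonded to C4, and C4 is joined by a double bond to C5, which bears the cyclopropyl ring and one hydrogen.

On the right side, O8 stays on N1 and is now bonded to C5 as well, and the formal charges are gone. N1 keeps both methyl groups and has three single bonds. C4 keeps both of its neighbours, C3 and C5. C4-C3 rises to a double bond and C5-C4 drops to a single bond. C3 is now a methylene end, and C5 carries O8, C4, the cyclopropyl ring and one hydrogen, with its configuration drawn. The step drawn here, read from left to right, is a [2,3]-Meisenheimer rearrangement of an allylic amine oxide.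

The atoms we watch along the path are N1, C3, C4, C5 and O8. Two conventions go on the board as we start our walk. Unless something else is named, barriers are counted from the minimum at the reactant end of the path and given in electronic energy, in the gas phase, at B3LYP-D3(BJ)/def2-SVP. Bond orders are Wiberg bond orders in the IAO basis.

Where along the stretch does the transition state lie? The transition state is reached at 56% of the stretch of the path in which the bonds change. With our eyes on O8 and C5, and on C3 and N1, the point at 56% of the stretch of the path in which the bonds change has an electronic energy at B3LYP-D3(BJ)/def2-SVP in the gas phase of 9.9 kcal/mol above the minimum at the reactant end of the path, with 2.17 Å for C5-O8 (bond order 0.30), 2.18 Å for C3-N1 (0.33).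

How high is that climb? The calculation gives a barrier of 9.9 kcal/mol in electronic energy above the minimum at the reactant end of the path at B3LYP-D3(BJ)/def2-SVP in the gas phase. Beside it stands a barrier of 20.1 kcal/mol in electronic energy above the minimum at the reactant end of the path at ωB97M-V/def2-TZVP//B3LYP-D3(BJ)/def2-SVP in the gas phase.

How far have C3-N1 and C5-O8 come at the transition state? Early or late is judged here by the bond orders: on average the two forming and breaking bonds have come 46% of their way at the transition state (early under 40%, late over 60%), which makes it central; the place on the way, in per cent of the stretch, is a second measure.

Do C5-O8 and C3-N1 change together or one after the other? Along the path C5-O8 lags behind C3-N1. C3-N1 is half changed at 47% of the stretch of the path in which the bonds change, and C5-O8 is half changed at 71% of that stretch. Taking the whole walk in view, the path runs in two stages through a single transition state, with no minimum between them.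

Our eyes stay on O8 and C5, and on C3 and N1, as we walk on: the point at 100% of the stretch of the path in which the bonds change has an electronic energy at B3LYP-D3(BJ)/def2-SVP in the gas phase of 3.3 kcal/mol below the minimum at the reactant end of the path, with 1.50 Å for C5-O8 (bond order 0.87), 2.65 Å for C3-N1 (0.03). The point at 100% of that stretch is not the path's end: its energy stands 10.9 kcal/mol above the minimum at the product end of the path. The calculation finds a reaction energy of -14.2 kcal/mol in electronic energy between the minima at the two ends of the path at B3LYP-D3(BJ)/def2-SVP in the gas phase.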